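`COC(=O)[C@:6]12C[C@](C)(SC)[C@H:4]([CH:3]=[CH:1]1)[O:7][C:2]2=O`

I start with what is drawn. C6 is a quaternary carbon. It carries the ester group and is bonded to C2, the lactone carbonyl carbon, to the alkene carbon C1 and to a ring methylene. C4 carries the bridging oxygen O7. C4 is also bonded to the alkene carbon C3 and to a ring carbon bearing a methyl group and a methylthio group. C2 and O7 make up the lactone bridge. Now the step itself: `COC(=O)[C@:6]12C[C@](C)(SC)[C@H:4]([CH:3]=[CH:1]1)[O:7][C:2]2=O>>COC(=O)[C:6]1=[CH:1][CH:3]=[CH:4][C@@](C)(SC)C1.O=[C:2]=[O:7]`. As drawn, from left to right, this step is a retro-Diels-Alder loss of carbon dioxide from the bicyclic adduct of a 2-pyrone and an alkene.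

I list the changes. C6-C2 breaks. C4-O7 breaks. C6-C1 rises to a double bond, and so does C3-C4. C1-C3 drops to a single bond. O7-C2 gains double-bond character as the bridge leaves.

How high is the climb? The forecaster reasoned that two strong single bonds would be loosened at the transition state. It expected the new conjugation to be only partly developed there. It expected the ester at C6 and the opening of the bicycle to lower the cost somewhat.

And where does the step end? The forecaster reasoned that carbon dioxide would bring very strong cumulated double bonds. It expected a cyclohexadiene conjugated with the ester to add to that gain. It expected the two lost single bonds to stand against this. It concluded that the step should release energy.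

Now I fix my convention: barriers are counted from the reactant at its lowest located minimum; unless something else is named they are given in electronic energy, in the gas phase, at ωB97M-V/def2-TZVP//B3LYP-D3(BJ)/def2-SVP. The saddle point stands at a barrier of 33.1 kcal/mol in electronic energy above the reactant at its lowest located minimum at ωB97M-V/def2-TZVP//B3LYP-D3(BJ)/def2-SVP in the gas phase. The blind forecast of 33.0 kcal/mol for the barrier in electronic energy above the reactant at its lowest located minimum at ωB97M-V/def2-TZVP//B3LYP-D3(BJ)/def2-SVP in the gas phase was 0.1 kcal/mol too low, which counts as a hit.

I walk through the kinds of energy now, one at a time. My first stop is a barrier of 30.8 kcal/mol in electronic energy with zero-point energy above the reactant at its lowest located minimum at ωB97M-V/def2-TZVP//B3LYP-D3(BJ)/def2-SVP in the gas phase. Next I reach a barrier of 31.0 kcal/mol in enthalpy above the reactant at its lowest located minimum at ωB97M-V/def2-TZVP//B3LYP-D3(BJ)/def2-SVP in the gas phase. Then I arrive at a barrier of 30.9 kcal/mol in free energy (harmonic, 1 atm) above the reactant at its lowest located minimum at ωB97M-V/def2-TZVP//B3LYP-D3(BJ)/def2-SVP in the gas phase.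

The soft vibrations need a word. Grimme's treatment gives each vibration an entropy between that of a harmonic oscillator and that of a free rotor, the softer the vibration the closer to the rotor, while zero-point energy and enthalpy stay harmonic. That treatment brings me to a barrier of 30.6 kcal/mol in free energy (low modes after Grimme, 1 atm) above the reactant at its lowest located minimum at ωB97M-V/def2-TZVP//B3LYP-D3(BJ)/def2-SVP in the gas phase.

The standard state is the last thing I set. I land on a barrier of 30.9 kcal/mol in free energy (harmonic, 1 M) above the reactant at its lowest located minimum at ωB97M-V/def2-TZVP//B3LYP-D3(BJ)/def2-SVP in the gas phase and a barrier of 30.6 kcal/mol in free energy (low modes after Grimme, 1 M) above the reactant at its lowest located minimum at ωB97M-V/def2-TZVP//B3LYP-D3(BJ)/def2-SVP in the gas phase.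

Now I keep the geometries and swap the method. Side by side, the barrier in electronic energy above the reactant at its lowest located minimum in the gas phase, always with the saddle point and the minima on both sides as optimised at B3LYP-D3(BJ)/def2-SVP, comes to 25.5 kcal/mol at B3LYP-D3(BJ)/def2-SVP, 29.1 kcal/mol at PBE0-D3(BJ)/def2-TZVP, 30.2 kcal/mol at ωB97X-D/6-311+G(d,p) and 33.1 kcal/mol at ωB97M-V/def2-TZVP. Going from B3LYP-D3(BJ)/def2-SVP to PBE0-D3(BJ)/def2-TZVP//B3LYP-D3(BJ)/def2-SVP, in electronic energy in the gas phase, raises the barrier, counted from the reactant at its lowest located minimum, by 3.6 kcal/mol. Likewise, going from B3LYP-D3(BJ)/def2-SVP to ωB97X-D/6-311+G(d,p)//B3LYP-D3(BJ)/def2-SVP, in electronic energy in the gas phase, raises the barrier, counted from the reactant at its lowest located minimum, by 4.7 kcal/mol.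

That settles the climb, and I turn to where the step leads. The path ends with a -13.7 kcal/mol reaction energy in electronic energy between the minima at the two ends of the path at ωB97M-V/def2-TZVP//B3LYP-D3(BJ)/def2-SVP in the gas phase. Beside it stands a -19.3 kcal/mol reaction energy in electronic energy between the minima at the two ends of the path at B3LYP-D3(BJ)/def2-SVP in the gas phase. The last entry is a -9.1 kcal/mol reaction energy in electronic energy between the separate, relaxed molecules of the two sides at ωB97M-V/def2-TZVP//B3LYP-D3(BJ)/def2-SVP in the gas phase. The blind forecast of -13.0 kcal/mol for the reaction energy in electronic energy between the separate, relaxed molecules of the two sides at ωB97M-V/def2-TZVP//B3LYP-D3(BJ)/def2-SVP in the gas phase was 3.9 kcal/mol too low.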